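Which bonds have to be made and broken in `[CH:1]#[N+:6][CH2-:8].c1cc([C:4]#[CH:3])ccn1>>c1cc([C:4]2=[CH:3][CH:1]=[N:6][CH2:8]2)ccn1`? No bond breaks; C1-C3 and C8-C4 are the two new bonds.

As drawn, from left to right, this step is a 1,3-dipolar cycloaddition of a nitrile ylide to an alkyne.

What are the two molecules on the left? The ylide is a chain of three heavy atoms: C1, carrying one hydrogen, stands in a triple bond to N6, which bears the formal positive charge, and N6 is singly bonded to C8, a methylene end with the formal negative charge. The alkyne is terminal: C3 carries one hydrogen, and C4 carries a pyridine ring, attached at the ring carbon opposite the ring nitrogen.

What stands on the right? One neutral molecule with a five-membered ring of four carbons and one nitrogen; both formal charges are gone. The ring runs from C4 through C3, C1, N6 and C8 back to C4. C3-C4, a triple bond on the left, is a double bond here, and the carbon-nitrogen triple bond of the ylide is a double bond as well. The pyridine ring is a substituent at C4, next to the methylene C8.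

The comparison is of electronic energies in the gas phase; one set of geometries, optimised at B3LYP-D3(BJ)/def2-SVP, serves both levels; each reaction energy is taken between the separate, relaxed molecules of the two sides.

For this step the calculation gives a reaction energy of -93.9 kcal/mol at B3LYP-D3(BJ)/def2-SVP and of -96.3 kcal/mol at ωB97M-V/def2-TZVP; the shift is -2.4 kcal/mol.

Among the 296 steps counted for this class, the median shift is -2.9 kcal/mol and eight of ten fall between -4.5 kcal/mol and -2.2 kcal/mol; this step, one of those counted, lies inside that span.

With a further step of this class in hand, the estimate of the reaction energy at ωB97M-V/def2-TZVP is the value at B3LYP-D3(BJ)/def2-SVP less 2.9 kcal/mol, usually to within 1.6 kcal/mol, as far as that span reaches from the median; what the margin covers is the shift's spread among the counted steps, not the error of either level.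

This step by the rule: -93.9 kcal/mol less 2.9 kcal/mol comes to -96.8 kcal/mol, against -96.3 kcal/mol at ωB97M-V/def2-TZVP; the difference, 0.5 kcal/mol, is inside the margin.

How often such an estimate holds was counted on some computed cases of the class; for further cases it may hold less often.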